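Which bonds have to be broken and made in this step, and between which labelled atoms? Read them off the reaction as drawn: `O=[C:9]1[CH2:5][C@@H:6](Br)[CH2:8]1>>O=[C:9]=[CH2:5].Br[CH:6]=[CH2:8]`. The step drawn here, read from left to right, is a [2+2] cycloreversion of a cyclobutanone to a ketene and an alkene.

What is the starting molecule? It is `O=[C:9]1[CH2:5][C@@H:6](Br)[CH2:8]1`, a ring of four carbons that runs C9, C5, C6, C8 and closes back to C9. C9 is the carbonyl carbon: it carries a doubly bonded oxygen, and its two ring neighbours are the methylene carbons C5 and C8. C6 is the one ring atom with no bond to C9. It bears one hydrogen and a bromine, and it is bonded to C5 and to C8. The molecule is neutral, and it has no further substituent.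

Which bonds go? Two of them: C5-C6 breaks, and C8-C9 breaks. Look at where they sit: these two ring bonds share no atom, so the ring comes apart into two pieces of two carbons each, one holding C5 and C9, the other holding C6 and C8. The remaining ring bonds are C5-C9 and C6-C8, and each rises to a double bond. Between atoms that start out unbonded, no new bond appears.

What do you have on the right? Two molecules: the ketene `[CH2:5]=[C:9]=O` and the alkene `[CH2:8]=[CH:6]Br`. In the ketene, C9 now bears its oxygen and a double bond to C5, the methylene end. In the alkene, C6 bears its bromine and its hydrogen and a double bond to C8, the other methylene end.

Both barriers count from the reactant at its lowest located minimum, at B3LYP-D3(BJ)/def2-SVP in the gas phase, with geometries and harmonic frequencies of that level; in this class one molecule passes through the saddle point. The energy that vibrations keep at absolute zero, the zero-point energy, differs between starting point and saddle point: that difference is added. In electronic energy 53.8 kcal/mol, with zero-point energy 51.4 kcal/mol: this reaction's correction comes to -2.4 kcal/mol. 44 reactions counted for the class: a median correction of -2.2 kcal/mol, four in five between -2.6 kcal/mol and -2.0 kcal/mol. Taking 2.2 kcal/mol off the electronic barrier of each of these reactions gave the one with zero-point energy to within 0.4 kcal/mol in at least four cases in five: the margin to keep. Here: 51.6 kcal/mol with the median correction, 51.4 kcal/mol by the calculation: 0.2 kcal/mol apart, inside the margin.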